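`CO[C:9]1=[CH:3][CH:2]=[CH:1]C1.C[CH:8]=[O:4]>>CO[C@:9]12C[C@H:1]([CH:2]=[CH:3]1)[O:4][C@@H:8]2C`

`CO[C:9]1=[CH:3][CH:2]=[CH:1]C1.FC(F)(F)[CH:8]=[O:4]>>CO[C@:9]12C[C@H:1]([CH:2]=[CH:3]1)[O:4][C@@H:8]2C(F)(F)F`

One class holds both reactions shown: taken from left to right as drawn, either one is a hetero-Diels-Alder reaction of a diene with a heterodienophile.

Both reactions start from the same diene, a five-membered carbon ring that carries a methoxy group on C9 and has its double bonds at C9-C3 and C2-C1. Beside it on the left-hand side stands an aldehyde, with its double bond at C8-O4. The right-hand side of each reaction holds one bridged bicyclic molecule. Two bonds form: C9-C8 and C1-O4. They close a six-membered ring of C9, C3, C2, C1, O4 and C8, and the methylene carbon of the old five-membered ring is now a one-atom bridge between C9 and C1. C9-C3, C2-C1 and C8-O4 each drops to a single bond, and C3-C2 rises to a double bond. The one group that is changed stands on C8: a methyl group in the methyl member, a trifluoromethyl group in the trifluoromethyl member. On both sides it sits directly on an atom whose bonds change. On the left-hand side C8 is the aldehyde carbon; on the right-hand side C8 is a ring carbon bonded to C9 and O4.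

Which member has the lower, that is the more negative, reaction energy is said only for differences above 1.0 kcal/mol; reactants and products keep the structures optimised at B3LYP-D3(BJ)/def2-SVP, where their harmonic frequencies are computed as well; either member's reaction energy is a difference between the separate, relaxed molecules of the two sides: right-hand side less left-hand side; the level B3LYP-D3(BJ)/def2-SVP and the gas phase are common to the four reaction energies; free energy is meant at 298.15 K, with each molecule as an ideal gas at 1 atm; where two molecules become one, the free motion of two is traded for vibration in one, and the entropy so lost puts the reaction energy in free energy above the electronic one.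

The methyl member has a reaction energy of -4.8 kcal/mol in electronic energy, the trifluoromethyl member one of -13.0 kcal/mol; the difference comes to 8.2 kcal/mol, and the lower value belongs to the trifluoromethyl member.

The reaction energies in free energy are 13.6 kcal/mol (the methyl member) and 5.3 kcal/mol (the trifluoromethyl member): the trifluoromethyl member is lower in reaction energy by 8.3 kcal/mol.

Subtracting the methyl member's reaction energy from the trifluoromethyl member's gives the energy of a formal exchange: the trifluoromethyl member's reaction forwards, the methyl member's backwards.

On going from electronic energy to free energy the reaction energy of the methyl member shifts by +18.4 kcal/mol, the one of the trifluoromethyl member by +18.3 kcal/mol; the difference was -8.2 kcal/mol and becomes -8.3 kcal/mol: a change of 0.1 kcal/mol.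

Within the class (479 counted pairs from 470 reactions), by size, reaction energies shift by 18.9 kcal/mol in the median and differences change by 0.3 kcal/mol; eight in ten differences change by no more than 0.7 kcal/mol; a lower member can be named in electronic energy in 337 pairs: in free energy the same member is lower in 317, the other in none, and the call is too close in 20; that count includes this pair.

In the case of one more pair from this class, take the difference as it stands in electronic energy and use that value in free energy: eight pairs out of ten stay within 0.7 kcal/mol; in 317 of the 337 ranked pairs the lower member stays the same; single reaction energies are shifted at least twice as much, 18.9 kcal/mol against 0.3 kcal/mol in the median; the 0.7 kcal/mol reflects how the differences scatter, not how accurate the harmonic treatment is.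

Held against that rule, this pair's difference changes by 0.1 kcal/mol, within the rule's 0.7 kcal/mol; and the trifluoromethyl member keeps the lower reaction energy from electronic energy to free energy.

How often such an estimate holds was counted on some computed cases of the class; for further cases it may hold less often.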